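Which bonds have to be made in `O=[C:3]=[C:6](c1ncco1)c1ncco1.CO[C:5]#[CH:7]>>CO[C:5]1=[CH:7][C:6](c2ncco2)(c2ncco2)[C:3]1=O`? You need two new ones, C6-C7 and C3-C5, and you can read both off the labels on the two sides.

The step drawn here, read from left to right, is a [2+2] cycloaddition of a ketene with an alkyne to a cyclobutenone.

Now take the molecules one at a time. What is on the left? You have `O=[C:3]=[C:6](c1ncco1)c1ncco1`, a ketene in which C6-C3 is drawn as a double bond, and `[CH:7]#[C:5]OC`, methoxyacetylene, a terminal alkyne in which C5-C7 is drawn as a triple bond. And on the right? One molecule, `COC1=CC(c2ncco2)(c2ncco2)C1=O`, a ketone built on a four-membered ring.

What becomes of the two old bonds? C6-C3 drops to a single bond, and C5-C7, triple on the left, is drawn double on the right. Is either of them gone? No: each stays in the product as a bond of the ring.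

Now look at what the reacting atoms carry, because that tells you which end of the alkyne is which. C5 carries the methoxy group and C7 carries one hydrogen. C6 carries two oxazole rings, each attached through its carbon between nitrogen and oxygen. C3 carries the oxygen of the ketene, and in the product that oxygen is the ketone oxygen. You can see that the methoxy-bearing carbon ends up bonded to the carbonyl carbon, and the hydrogen-bearing carbon ends up bonded to the carbon with the two oxazole rings.

Each reaction energy is the difference between the separate, relaxed molecules of the two sides: what the product side has, less what the reactant side has; the class is one in which two molecules become one; energies, geometries and harmonic frequencies alike come from B3LYP-D3(BJ)/def2-SVP, gas phase.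

In electronic energy the reaction energy is -49.1 kcal/mol, with zero-point energy -45.4 kcal/mol: this step's correction comes to +3.7 kcal/mol.

The correction is a change in zero-point energy, the energy that every vibration keeps even at absolute zero: where two molecules join, part of their translation and rotation turns into new vibrations, which add to the product side's zero-point energy.

Class aside, over 30,156 computed steps in which two molecules become one, none larger than 28 non-hydrogen atoms, the corrections centre on a median of +4.5 kcal/mol, with four in five between +3.4 kcal/mol and +5.6 kcal/mol; without a class to go by, the rule by the count of molecules gives the estimate: the electronic reaction energy plus 4.5 kcal/mol, with a margin of 1.1 kcal/mol. That count is mostly of cycloadditions, though, and a whole class of any kind can lie outside its margin.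

Counting this class alone, 108 steps give a median correction of +3.9 kcal/mol, four in five between +3.4 kcal/mol and +5.1 kcal/mol; this step's own correction lies inside that range.

The class's rule gives a further step's reaction energy with zero-point energy as its electronic reaction energy plus 3.9 kcal/mol, and its margin is 1.2 kcal/mol, that range's farthest reach from its median, which covers at least four in five of the counted steps; what the margin covers is the correction's spread, not the error of a reaction energy.

On this step, by the count of molecules alone, -49.1 kcal/mol plus 4.5 kcal/mol gives -44.6 kcal/mol, which lies 0.8 kcal/mol from the computed -45.4 kcal/mol: inside the count's margin of 1.1 kcal/mol.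

The class's rule, worked likewise: -49.1 kcal/mol plus 3.9 kcal/mol gives -45.2 kcal/mol, and that lies 0.2 kcal/mol from the computed -45.4 kcal/mol, inside the class's margin of 1.2 kcal/mol; of the two the class's rule lands nearer.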